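A: Start with the reactant as drawn, `C[Si-:1](C)[SH+:7]Cc1ccccc1F`. Si1 carries two methyl groups and a formal negative charge. S7 carries a formal positive charge, the hydrogen H7 and a benzyl group.

B: And the step itself?

A: It is `C[Si-:1](C)[S@@H+:7]Cc1ccccc1F>>C[SiH:1](C)[S:7]Cc1ccccc1F`. Si1-H7 forms and S7-H7 breaks. In the product, `C[SiH](C)SCc1ccccc1F`, both formal charges are gone.

B: Where does the one change sit?

A: On the benzyl ring, at the carbon next to the one that bears the methylene. The 2-fluorophenyl member has a fluorine there. The 2-methoxyphenyl member, `COc1ccccc1C[SH+:7][Si-:1](C)C`, has a methoxy group there. Neither group stands on a reacting atom or next to one: the ring and the methylene carbon lie between the group and S7.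

B: Then two questions. Does a group placed there touch the barrier at all? And if it does, what differs at the transition state?

A: Energies settle the first question: here the level is ωB97M-V/def2-TZVP//B3LYP-D3(BJ)/def2-SVP in the gas phase, energies are told in electronic energy and a barrier is measured from the reactant at its lowest located minimum, save where something else is named. In the calculation, going from the 2-methoxyphenyl member to the 2-fluorophenyl member lowers the barrier in electronic energy above the reactant at its lowest located minimum at ωB97M-V/def2-TZVP//B3LYP-D3(BJ)/def2-SVP in the gas phase by 2.0 kcal/mol, from 15.3 kcal/mol to 13.3 kcal/mol.

B: Now the bonds, one at a time. The changed group hangs on the sulfur side, so take S7-H7. What does it show?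

A: The bond orders are of Wiberg's kind, in the IAO basis, at B3LYP-D3(BJ)/def2-SVP. S7-H7 stands at 53% of its change in bond order at the transition state of the 2-fluorophenyl member, and S7-H7 stands at 58% of its change in bond order at the transition state of the 2-methoxyphenyl member.

B: And Si1-H7, the new bond on the silicon side? How evenly do the two bonds change?

A: The two members are about the same in the share of its change in bond order that Si1-H7 has made and the synchronicity, all at the transition state. Within each member, Si1-H7 and S7-H7 are about equally far along at the transition state of the 2-fluorophenyl member, and Si1-H7 and S7-H7 are about equally far along at the transition state of the 2-methoxyphenyl member. As for its place on the path, the transition state is central in both members.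

B: Where does the step end?

A: The reaction energy in electronic energy between the reactant and the product, each at its lowest located minimum at ωB97M-V/def2-TZVP//B3LYP-D3(BJ)/def2-SVP in the gas phase for the 2-methoxyphenyl member, -54.3 kcal/mol, is higher than that for the 2-fluorophenyl member, -56.0 kcal/mol.

B: What do the barriers look like with the method that produced the geometries?

A: The barrier in electronic energy above the reactant at its lowest located minimum at B3LYP-D3(BJ)/def2-SVP in the gas phase for the 2-methoxyphenyl member, 11.0 kcal/mol, and that for the 2-fluorophenyl member, 10.7 kcal/mol, are about the same.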